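`C[C:2](/[CH:4]=[N:3]/c1cccc(Cl)c1)=[N+:7]=[N-:6]`

A methyl group on C2, a hydrogen on C4 and a chlorophenyl ring on N3 stand around the reacting atoms of `C[C:2](/[CH:4]=[N:3]/c1cccc(Cl)c1)=[N+:7]=[N-:6]>>C[c:2]1[cH:4][n:3](-c2cccc(Cl)c2)[n:6][n:7]1`. As drawn, from left to right, this step is a ring closure of an alpha-diazoimine to a 1,2,3-triazole.

What is the molecule on the reactant side? It is an open chain. C2 is bonded to C4 and, by a double bond, to N7, which bears the formal positive charge. N7 is bonded in turn to the terminal atom N6, which bears the formal negative charge and has one neighbour. C4 is joined by a double bond to N3, the imine nitrogen, which has two neighbours. On the aryl ring, the chlorine stands meta to the carbon bonded to N3.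

What is the molecule on the product side? It is a neutral five-membered ring of C2, C4, N3, N6 and N7, with three nitrogens in a row. N6 has two neighbours here, N3 and N7, and N3 has three, counting the aryl carbon.

Which bonds are new, and which are gone? N3-N6 forms, between the imine nitrogen and the end of the diazo group. No bond breaks as drawn. In a Kekulé drawing of the ring, C4-C2 rises to a double bond, and N3-C4 and C2-N7 each drop to a single bond.

The geometries come from B3LYP-D3(BJ)/def2-SVP and stay the same at both levels; all energies are electronic energies in the gas phase; by reaction energy is meant the difference between the minima at the two ends of the path. The reaction energy of this step is -22.6 kcal/mol at M06-2X/def2-TZVP, -25.0 kcal/mol at ωB97M-V/def2-TZVP; the shift is -2.4 kcal/mol. For this class (38 counted steps), the shift has a median of -2.5 kcal/mol, eight of ten from -2.6 kcal/mol to -2.3 kcal/mol; this step is among those counted and lies inside that span. With a further step of this class in hand, its reaction energy at M06-2X/def2-TZVP less 2.5 kcal/mol stands for the one at ωB97M-V/def2-TZVP, allowing 0.2 kcal/mol (how far the span above reaches from its median); such a margin covers the move from one level to the other and says nothing of the error left at the second. For this step the rule yields -22.6 kcal/mol less 2.5 kcal/mol, that is -25.1 kcal/mol; at ωB97M-V/def2-TZVP the calculation gives -25.0 kcal/mol, 0.1 kcal/mol away, inside the margin.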